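`O=[N+]([O-])[C:1](=[CH2:5])/[CH:3]=[CH:9]\[CH3:7]`

H7-C5 is the bond to be made and H7-C7 the bond to be broken in `O=[N+]([O-])[C:1](=[CH2:5])/[CH:3]=[CH:9]\[CH3:7]>>O=[N+]([O-])/[C:1]([CH3:5])=[CH:3]/[CH:9]=[CH2:7]`. The step drawn here, read from left to right, is a [1,5]-sigmatropic hydrogen shift.

The reactant `[CH2:5]=[C:1](/[CH:3]=[CH:9]\[CH3:7])[N+](=O)[O-]` is a neutral open chain of five carbons, read in the order C5, C1, C3, C9, C7. It carries two carbon-carbon double bonds, C1-C5 and C9-C3, joined through the single bond C3-C1, so it is a conjugated diene. C5 is a terminal methylene with two hydrogens. C1 bears no hydrogen; its third substituent is the nitro group, whose nitrogen carries the formal positive charge and one of whose oxygens carries the formal negative charge. C3 and C9 bear one hydrogen each, and the double bond between them is drawn cis, with C1 and C7 on the same side. C7 is a methyl group on C9, and H7 is one of its three hydrogens.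

C7 and C5 stand four bonds apart along the chain, and each of those four bonds changes. C7-C9 rises to a double bond. C9-C3 drops to a single bond. C3-C1 rises to a double bond. C1-C5 drops to a single bond. No carbon-carbon bond forms or breaks, and the nitro group stays on C1.

New in the product `[CH2:7]=[CH:9]/[CH:3]=[C:1](\[CH3:5])[N+](=O)[O-]` are a methyl group at C5, a terminal methylene at C7 and the double bond C3-C1, drawn with C5 and C9 on the same side and the nitro group on the opposite side.

Geometries from B3LYP-D3(BJ)/def2-SVP; on them electronic energies in the gas phase, barriers from the reactant at its lowest located minimum. Between B3LYP-D3(BJ)/def2-SVP and ωB97M-V/def2-TZVP this step's barrier moves by +4.4 kcal/mol: from 31.4 kcal/mol to 35.8 kcal/mol. In its class, 502 steps computed alike, the same change comes to +3.3 kcal/mol in the median and to between +0.8 kcal/mol and +4.5 kcal/mol in eight of ten: this step lies inside that span. Add the class's median to a barrier at B3LYP-D3(BJ)/def2-SVP: in eight of ten or more of these steps the sum lay within 2.5 kcal/mol of the barrier at ωB97M-V/def2-TZVP; on a next step of the class allow for as much. Tried on this step: 34.7 kcal/mol expected, 35.8 kcal/mol found at ωB97M-V/def2-TZVP: off by 1.1 kcal/mol, inside the allowance.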